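Question: which bonds change in the step `COC(=O)[C:9]#[N+:3][N-:6]C.CCC[C:5]#[C:2]C>>CCC[c:5]1[c:9](C(=O)OC)[n:3][n:6](C)[c:2]1C`, and how large is its barrier?

As drawn, from left to right, this step is a 1,3-dipolar cycloaddition of a nitrile imine to an alkyne.

In `C[N-:6][N+:3]#[C:9]C(=O)OC`, C9 carries a methyl ester group through its carbonyl carbon and is joined by a triple bond to N3, which bears the formal positive charge. N3 is bonded to N6, which bears the formal negative charge and a methyl group. In `C[C:2]#[C:5]CCC`, the triple bond C5-C2 has a propyl group on C5 and a methyl group on C2. Two new bonds form between the molecules: C9-C5 joins the ester-bearing carbon to the propyl-bearing carbon, and N6-C2 joins the methyl-bearing nitrogen to the methyl-bearing carbon. The product `CCC[c:5]1[c:9](C(=O)OC)[n:3][n:6](C)[c:2]1C` is a pyrazole, a five-membered ring with no formal charges, in which N3 and N6 are neighbours. Each of C9-N3 and C5-C2 is a triple bond in its reactant and a double bond in a Kekulé drawing of the product.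

All barriers rest on electronic energies from B3LYP-D3(BJ)/def2-SVP; every barrier is taken from the separated molecules; the structures are the gas-phase ones throughout, and a solvent model is laid on them in single-point calculations. The barrier of this step is 5.8 kcal/mol in the gas phase, 7.1 kcal/mol in a conductor-like polarizable continuum model of toluene: the change of medium shifts the barrier by +1.3 kcal/mol. In the class as counted, 341 steps, the same change of medium shifts the barrier by +1.2 kcal/mol in the median, and by +0.8 kcal/mol to +1.7 kcal/mol in eight of ten; this step is one of the counted; it lies within that span. Turning to a further step of this class, add 1.2 kcal/mol to the value in the gas phase, and the result estimates that step's barrier in the conductor-like model of toluene, the margin being 0.5 kcal/mol (so far does the span reach from its median); the margin is on the shift alone, not on how true the continuum model is. On the present step 5.8 kcal/mol plus 1.2 kcal/mol comes out at 7.0 kcal/mol, beside 7.1 kcal/mol computed in the conductor-like model of toluene, and that leaves 0.1 kcal/mol, inside the margin; without the 1.2 kcal/mol of the rule the gap is 1.3 kcal/mol.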